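For the step `[CH:2]#[N+:7][NH-:5].CCOC(=O)C[C:1]#[CH:3]>>CCOC(=O)C[c:1]1[nH:5][n:7][cH:2][cH:3]1`, which bonds have to change, and how high is its barrier at each level of theory applied to the same optimised structures?

Two bonds have to be made, C2-C3 and N5-C1, and no bond has to be broken outright. C2-N7 and C3-C1 are triple bonds in the reactants and ring bonds in the product. As drawn, from left to right, this step is a 1,3-dipolar cycloaddition of a nitrile imine to an alkyne.

In the first reactant, C2 carries one hydrogen and is triply bonded to N7. N7 carries the formal positive charge. N5, joined to N7, carries one hydrogen and the formal negative charge. In the second reactant, C1 and C3 are the two carbons of the triple bond: C3 is the terminal carbon with its hydrogen, and C1 bears the methylene group that leads to the ethyl ester. The two ends of the first reactant, C2 and N5, therefore bond to the two ends of that triple bond, C2 to C3 and N5 to C1. The drawn product is a five-membered ring of C1, N5, N7, C2 and C3, with the side chain on C1 and the hydrogen still on N5.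

At the saddle point the reacting atoms form a ring of five atoms. That saddle point and the minima on both sides were optimised at B3LYP-D3(BJ)/def2-SVP, and every other level named here is a single point on those structures. How high does the saddle point lie at the level of the optimisation? What does each other level give for the barrier and the reaction energy, and how large is each shift?

Unless something else is named, an energy here is an electronic energy at B3LYP-D3(BJ)/def2-SVP in the gas phase and a barrier is counted from the separated molecules. The optimisation level gives a 2.6 kcal/mol barrier at B3LYP-D3(BJ)/def2-SVP in the gas phase, in electronic energy, above the separated molecules. For the whole step the calculation has a reaction energy of -114.4 kcal/mol at B3LYP-D3(BJ)/def2-SVP in the gas phase, in electronic energy, between the separate, relaxed molecules of the two sides.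

The basis sets come next. On the same geometries the step comes out with a reaction energy of -115.3 kcal/mol at B3LYP-D3(BJ)/6-31G(d)//B3LYP-D3(BJ)/def2-SVP in the gas phase, in electronic energy, between the separate, relaxed molecules of the two sides. Set against B3LYP-D3(BJ)/def2-SVP, B3LYP-D3(BJ)/6-31G(d)//B3LYP-D3(BJ)/def2-SVP moves the barrier, counted from the separated molecules, by 0.9 kcal/mol: the two values count as about the same; both barriers are in electronic energy in the gas phase. The saddle point carries a 1.7 kcal/mol barrier at B3LYP-D3(BJ)/6-31G(d)//B3LYP-D3(BJ)/def2-SVP in the gas phase, in electronic energy, above the separated molecules and a 10.7 kcal/mol barrier at B3LYP-D3(BJ)/6-31G(d)//B3LYP-D3(BJ)/def2-SVP in the gas phase, in electronic energy, above the complex of the two partners. One caution: in a basis of this size each partner borrows the other's basis functions once the two are close, which lowers the complex and the transition state by a few kcal/mol against the separated molecules (basis-set superposition).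

A further basis set comes now. On the same geometries the step is assigned a 6.0 kcal/mol barrier at B3LYP-D3(BJ)/def2-TZVP//B3LYP-D3(BJ)/def2-SVP in the gas phase, in electronic energy, above the separated molecules. Those geometries also yield a reaction energy of -105.8 kcal/mol at B3LYP-D3(BJ)/def2-TZVP//B3LYP-D3(BJ)/def2-SVP in the gas phase, in electronic energy, between the separate, relaxed molecules of the two sides. Set against B3LYP-D3(BJ)/def2-SVP, B3LYP-D3(BJ)/def2-TZVP//B3LYP-D3(BJ)/def2-SVP raises the barrier, counted from the separated molecules, by 3.4 kcal/mol; both barriers are in electronic energy in the gas phase.

The last level differs in both functional and basis set. On the same geometries the step is assigned a 6.1 kcal/mol barrier at M06-2X/6-311+G(d,p)//B3LYP-D3(BJ)/def2-SVP in the gas phase, in electronic energy, above the separated molecules. Those geometries also yield a reaction energy of -113.7 kcal/mol at M06-2X/6-311+G(d,p)//B3LYP-D3(BJ)/def2-SVP in the gas phase, in electronic energy, between the separate, relaxed molecules of the two sides. Set against B3LYP-D3(BJ)/def2-SVP, M06-2X/6-311+G(d,p)//B3LYP-D3(BJ)/def2-SVP raises the barrier, counted from the separated molecules, by 3.5 kcal/mol; both barriers are in electronic energy in the gas phase.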